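The case discussed here begins with `C=C=NC1OC1=O`, written with its labels as `C=[C:6]=[N:3][CH:2]1[O:1][C:7]1=O`. As drawn, the molecule has one ring, of three atoms. Its members are C2, O1 and C7. C7 carries a doubly bonded oxygen outside the ring, and C2 carries one hydrogen and the nitrogen N3. N3 is doubly bonded to C6, and C6 is doubly bonded to a terminal methylene group. C6 is the middle atom of two cumulated double bonds. No formal charge is drawn on any atom, and C6 has no bond to any member of the ring.

An atom keeps its label through the whole chain. Among like atoms of a molecule, which one carries a label on is our convention, no finding. From the first structure to the last, by the labels: C6-C2 is there at the end and was not at the start; C7-C2 and C2-O1 were there at the start and are not at the end; C7-C6 forms and breaks again on the way.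

Which of these changes belongs to which step? What molecule stands between the two ends? How high is each barrier, and how far has each changing bond come at its saddle point? The discussion treats each step as three still drawings: the reactant, the saddle point and the product. Nothing is claimed about what lies between them.

In step 1 C7-C6 forms and C7-C2 breaks. The molecule that results is `C=C1N=COC1=O`, with labels `C=[C:6]1[N:3]=[CH:2][O:1][C:7]1=O`. The ring of three atoms is gone, and a ring of five atoms stands in its place. Read round, its members are C6, N3, C2, O1 and C7. C7 keeps its outer oxygen and its bond to O1, and it is now bonded to C6 where the reactant had it bonded to C2. The drawing also changes on either side of the nitrogen: C6-N3 drops to a single bond, and C2-N3 rises to a double bond. C6 retains its double bond to the methylene group, which now stands outside the new ring.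

The energies are electronic energies, without zero-point or thermal corrections; the level is B3LYP-D3/TZVP, the medium the gas phase; a barrier counts from the side before its step, each molecule optimised on its own. The energies are the RGD1 data set's own, at B3LYP-D3/TZVP; the set tied each saddle point to its reaction by a trained classifier and reports no path followed from any of them at a DFT level; bond orders and charges are ours, at B3LYP-D3(BJ)/def2-SVP on its geometries. The data set lists step 1 in the opposite direction: there the side told here as the reactant is listed as the product, and the barrier told here is counted from the data set's own energies of the saddle point and of that side.

The calculation finds a barrier of 55.5 kcal/mol for step 1. With it comes a reaction energy of -46.8 kcal/mol for step 1. For the reverse reaction there is a reverse barrier of 102.3 kcal/mol for step 1.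

At the saddle point of the first step the reacting atoms form a ring of four atoms, namely C7, C2, N3 and C6. How far has each of the two carbon-carbon bonds come there? The geometry shows lengths of 1.88 Å for C7-C2 and 2.23 Å for C7-C6 at the saddle point of step 1. On the terms used next: the bond orders are of Wiberg's kind, in the IAO basis and the charges are IAO charges, at B3LYP-D3(BJ)/def2-SVP on the data set's geometries. The breaking bond appears with a bond order of 0.44 for C7-C2 at the saddle point of step 1, the forming one with a bond order of 0.28 for C7-C6. The two bonds at the nitrogen come out with a bond order of 1.63 for C6-N3 and a bond order of 1.32 for C2-N3.

The second step takes `C=[C:6]1[N:3]=[CH:2][O:1][C:7]1=O` as its reactant. In step 2 C6-C2 forms and C7-C6 and C2-O1 break. Its product side consists of two molecules, `O=C=O` and `C=C1C=N1`, with labels `O=[C:7]=[O:1]` and `C=[C:6]1[N:3]=[CH:2]1`. One of them is carbon dioxide: C7 sits between O1 and the oxygen that stood outside the ring, doubly bonded to each. The other molecule has a ring of three atoms. Its members are C6, N3 and C2. C2 and N3 remain doubly bonded, C2 keeps its hydrogen, and C6 bears the methylene group by a double bond outside the ring. The ring of five atoms has given place to a ring of three, with two of its members set apart in a molecule of their own.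

For this step the computed result is a barrier of 86.1 kcal/mol for step 2. The step comes with a reaction energy of 37.2 kcal/mol for step 2. For the reverse reaction there is a reverse barrier of 48.9 kcal/mol for step 2.

At the saddle point of the second step the reacting atoms form a ring of four atoms, this time C6, C2, O1 and C7. How far has each side of that ring come? The optimised structure has lengths of 1.65 Å for C6-C2 and 1.56 Å for C7-C6 and 2.24 Å for C2-O1 at the saddle point of step 2. In bond orders, the forming bond shows a bond order of 0.60 for C6-C2, and the two breaking bonds show a bond order of 0.83 for C7-C6 and a bond order of 0.16 for C2-O1. The fourth side of that ring has a bond order of 1.43 for C7-O1.

With the last side reached, the energies can be read as a whole, and a word on what such a reading is worth belongs in front of it. The numbers do not say that a molecule would take this road: the data set holds each step as an entry of its own, and the joining is ours: one entry's product is the next entry's reactant, and its energies in the two entries agree within 0.05 kcal/mol.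

The first matter is where the barriers and the saddle points stand once both steps are laid end to end. Judged by electronic energy, step 2 is the slowest step of this chain: its barrier, 86.1 kcal/mol, is the largest, and it is also the largest rise to any later saddle point. The slowest step of this chain is not its highest point: step 2 has the largest barrier, and the highest point is the saddle point of step 1. In numbers, the saddle point of step 1, 55.5 kcal/mol above the starting molecule, is the highest point of this chain.

The second matter is how a height on this road is composed and where its last side lies. The saddle point of step 2 lies 39.3 kcal/mol above the starting molecule: the product of step 1 lies 46.8 kcal/mol below the starting molecule, and step 2's barrier of 86.1 kcal/mol comes on top of that. Finally, the end of this chain lies 9.6 kcal/mol below the starting molecule.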